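What happens when `C=[C:4]1[C:7](=O)[O:5][CH2:6]1>>C=[C:4]=[CH2:6].O=[C:7]=[O:5]` comes apart, how far does its barrier move between two kinds of calculation, and what should I allow for on a next step of this sort?

Start with the groups around the reacting atoms. The reactant `C=[C:4]1[C:7](=O)[O:5][CH2:6]1` is a four-membered lactone. C7 carries a carbonyl oxygen and is bonded to the ring oxygen O5, C4 carries an exocyclic methylene group, and C6 is a ring methylene with two hydrogens, bonded to both O5 and C4.

In this step a carbon-carbon bond breaks, a carbon-oxygen bond breaks, a carbon-carbon single bond becomes a double bond and a carbon-oxygen single bond becomes a double bond; the steps of its class, steps that start from one molecule, taken from two public data sets and computed anew, all share this pattern of bonds between the same elements. The sorting looks at the changing bonds and at which of them share an atom, at nothing beyond in the molecule; the members hold up to 9 non-hydrogen atoms.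

Two ring bonds break here: C7-C4, which joins the carbonyl carbon to the carbon bearing the exocyclic methylene, and C6-O5, which joins the ring methylene to the ring oxygen. C6-C4 rises to a double bond, and C7-O5 rises to a double bond. At the saddle point C4, C7, O5 and C6 form a ring of four atoms. What is new on the product side is an allene, `C=[C:4]=[CH2:6]`, in which C4 bears two double bonds, and carbon dioxide, `O=[C:7]=[O:5]`, in which C7 bears double bonds to two oxygens, O5 among them.

Both barriers are electronic energies in the gas phase, counted from the minimum at the reactant end of the path, on geometries from B3LYP-D3(BJ)/def2-SVP. This step's barrier is 49.7 kcal/mol at B3LYP/def2-SVP and 49.1 kcal/mol at B3LYP-D3(BJ)/def2-SVP: it moves by -0.6 kcal/mol. Over 99 steps of the class, computed alike, that change has a median of -0.5 kcal/mol; its middle eight tenths run from -0.8 kcal/mol to -0.2 kcal/mol: this step lies inside that span. What carries over to a next step computed alike is the barrier at B3LYP/def2-SVP plus the class's median, with an allowance of 0.3 kcal/mol, as an estimate of the barrier at B3LYP-D3(BJ)/def2-SVP: eight of ten or more of the counted steps lay inside. With nothing added this step's barriers at B3LYP/def2-SVP and at B3LYP-D3(BJ)/def2-SVP lie 0.6 kcal/mol apart; the class's median added gives a sum of 49.2 kcal/mol, 0.1 kcal/mol away: within the allowance. This step is one of the 99 steps counted.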